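On seeing `FC(F)(F)c1cccc([C:8]#[N+:1][O-:7])c1.CC(=O)[C:5]#[CH:9]>>CC(=O)[c:5]1[o:7][n:1][c:8](-c2cccc(C(F)(F)F)c2)[cH:9]1` the forecaster thought of an alkyne activated by its carbonyl group, facing a linear dipole that needs bending. As drawn, from left to right, this step is a 1,3-dipolar cycloaddition of a nitrile oxide to an alkyne. Partner A is `[O-:7][N+:1]#[C:8]c1cccc(C(F)(F)F)c1`, which bears N1, O7 and C8, and partner B is `[CH:9]#[C:5]C(C)=O`, which bears C5 and C9. Partner A carries the chain of C8, N1 and O7 on an aryl ring that also bears a trifluoromethyl group. Partner B is a terminal alkyne: C9 carries the hydrogen and C5 carries the acetyl group. Two bonds form, C8-C9 and O7-C5, and a ring of five atoms closes, made up of C5, O7, N1, C8 and C9. In the drawn product C8 keeps the aryl ring and C5 keeps the acetyl group.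

What has to be known about this step? Three things: how long the two new contacts are at the transition state, what that transition state looks like, and how high the barrier is. The forecaster reasoned that both forming bonds would still be long at the transition state. It guessed a definite length for each of them. The forecaster concluded that the transition state would be early, with the new ring not yet formed and the step exothermic. It reasoned from the activated alkyne and the bending to a figure for the barrier above the complex of the two partners.

Before any of this can be tested, does one saddle point join the two ends at all? The calculation locates a transition state with a single imaginary frequency of 413i cm-1. Along the path the bonds change in one stage. The energies now need a common footing: the setting, unless another is named: electronic energy, ωB97M-V/def2-TZVP//B3LYP-D3(BJ)/def2-SVP, the gas phase, with a barrier measured from the complex of the two partners. Where does the path end? It ends at the closed ring, with a -82.2 kcal/mol reaction energy in electronic energy between the minima at the two ends of the path at ωB97M-V/def2-TZVP//B3LYP-D3(BJ)/def2-SVP in the gas phase. What does it cost to bring each molecule into its shape at the saddle point? The electronic distortion energy of partner A at B3LYP-D3(BJ)/def2-SVP in the gas phase, 15.2 kcal/mol, is larger than that of partner B, 5.1 kcal/mol. And what do the two molecules offer each other once they are in that shape? The calculation has an electronic interaction energy of -13.0 kcal/mol between the two distorted partners at the transition state at B3LYP-D3(BJ)/def2-SVP in the gas phase. How high, then, is the climb from the complex? The calculation arrives at a barrier that comes to 18.4 kcal/mol in electronic energy above the complex of the two partners at ωB97M-V/def2-TZVP//B3LYP-D3(BJ)/def2-SVP in the gas phase. The blind forecast of 12.5 kcal/mol for the barrier in electronic energy above the complex of the two partners at ωB97M-V/def2-TZVP//B3LYP-D3(BJ)/def2-SVP in the gas phase turned out 5.9 kcal/mol too low.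

The geometry of the saddle point comes next, one forming bond at a time. Take the carbon-carbon contact: the optimised structure has a C8-C9 distance of 2.17 Å at the transition state. The forecast of 2.22 Å for C8-C9 turned out 0.05 Å too long, which counts as a hit. The carbon-oxygen contact remains, and there the same structure shows an O7-C5 distance of 2.45 Å. The forecast of 2.36 Å for O7-C5 turned out 0.09 Å too short, which counts as a hit. What should these distances be set against? The finished ring has a C8-C9 distance of 1.43 Å at the product end of the path and an O7-C5 distance of 1.35 Å. And how is the motion across the saddle point shared out? Of the stretching of the two forming bonds in the imaginary mode, C8-C9 makes up 75%.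

Which pairing of an occupied with an empty orbital lies closer? The gap from the HOMO of partner A to the LUMO of partner B at B3LYP-D3(BJ)/def2-SVP, 5.1 eV, is smaller than the gap from the HOMO of partner B to the LUMO of partner A at B3LYP-D3(BJ)/def2-SVP, 5.4 eV. To ask what has moved and how far takes a scale, and here charges are IAO charges and bond orders are Wiberg bond orders in the IAO basis, at B3LYP-D3(BJ)/def2-SVP. Has charge passed between the molecules? Partner A has given up 0.04 e of charge at the transition state, and partner B has taken up 0.04 e of charge at the transition state. What do the two new contacts amount to at this point? They carry a bond order of 0.29 for C8-C9 at the transition state and a bond order of 0.16 for O7-C5. The bonds already present in the partners carry a bond order of 1.45 for N1-O7, a bond order of 2.07 for C8-N1 and a bond order of 2.58 for C9-C5. Is there a sequence along the path? Along the path C8-C9 changes before O7-C5. Measured against the whole change from one end to the other, C8-C9 has made 23% of its change in bond order at the transition state, and O7-C5 has made 14% of its change in bond order. On average the two forming bonds stand at 18% of their change in bond order. The blind forecast that the transition state would be early holds: this is an early transition state.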